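In `Cl[C:6]#[N+:2][N-:9]c1ccccc1` chlorine sits on C6 and a phenyl ring on N9; in `c1cc(C[C:8]#[CH:4])co1` hydrogen sits on C4 and a methylene group on C8, and that methylene links C8 to the third position of a furan ring. The reaction as drawn is `Cl[C:6]#[N+:2][N-:9]c1ccccc1.c1cc(C[C:8]#[CH:4])co1>>Cl[c:6]1[n:2][n:9](-c2ccccc2)[c:8](Cc2ccoc2)[cH:4]1`. As drawn, from left to right, this step is a 1,3-dipolar cycloaddition of a nitrile imine to an alkyne.

The chlorine-bearing molecule is drawn as a chain of C6, N2 and N9, with a triple bond between C6 and N2, a single bond between N2 and N9, a formal positive charge on N2 and a formal negative charge on N9. The other reactant is a terminal alkyne, with C4 as its hydrogen-bearing end. The product, `Cl[c:6]1[n:2][n:9](-c2ccccc2)[c:8](Cc2ccoc2)[cH:4]1`, is one uncharged molecule built around a five-membered ring that runs C6, N2, N9, C8, C4, with its ring nitrogens adjacent. C6, N2 and N9 come from the one reactant, and C4 and C8 from the other. Two bonds form, and no bond breaks as drawn. The new bond C6-C4 joins the chlorine-bearing carbon to the hydrogen-bearing alkyne carbon. The new bond N9-C8 joins the phenyl-bearing nitrogen to the alkyne carbon that carries the methylene group. Of the two ways in which the ends of these molecules can pair, the drawing shows this one. C6 and N2 remain neighbours in the ring, as do C4 and C8. N2 carries no substituent in the product. The phenyl ring and the methylene group stand on neighbouring ring atoms, and a single methylene group separates the furan ring from the new ring.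

One set of geometries, optimised at B3LYP-D3(BJ)/def2-SVP, serves both levels; reaction energies are differences between the separate, relaxed molecules of the two sides; all energies are electronic energies in the gas phase. This step's reaction energy reads -111.9 kcal/mol at M06-2X/def2-TZVP and -117.5 kcal/mol at ωB97M-V/def2-TZVP, a shift of -5.6 kcal/mol. Over 384 counted steps of this class, shifts run from -5.1 kcal/mol to -3.1 kcal/mol in eight cases of ten, with a median of -4.0 kcal/mol; among those counted, this step lies under that span. With a further step of this class in hand, its reaction energy at M06-2X/def2-TZVP less 4.0 kcal/mol stands for the one at ωB97M-V/def2-TZVP, with a margin of 1.1 kcal/mol, as far as that span reaches from the median; that margin is on the change of level alone. For this step the rule yields -111.9 kcal/mol less 4.0 kcal/mol, that is -115.9 kcal/mol; at ωB97M-V/def2-TZVP the calculation gives -117.5 kcal/mol; 1.6 kcal/mol apart, outside the margin.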